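Study notes, one step: `c1c(C(N([C@H](C)c2ccccc2)[C:4]([O:7][C:9](C)([CH3:2])C)=[O:8])(c2ccccc2)c2ccccc2)cc2ccccc2c1>>c1cccc(c1)[C@H](N(C(c1ccccc1)(c1ccccc1)c1ccc2ccccc2c1)[C:4]([OH:8])=[O:7])C.[C:9](C)(=[CH2:2])C`.

First thought on seeing the structures, from the forecaster: O8 should reach back for H2 on C2 and O7-C9 should break in the same step. The drawing shows a loss of isobutene from a tert-butyl carbamate.

Reading the drawing: C4 carries the nitrogen, the carbonyl oxygen O8 and the single-bonded oxygen O7. O7 is bonded to C9, the central carbon of the tert-butyl group. C2 is one of the three methyl carbons on C9, and H2 is one of its hydrogens. The nitrogen also bears a phenylethyl group and a carbon with two phenyl groups and a naphthyl group. As drawn, O8-H2 forms, O7-C9 breaks and C2-H2 breaks. C4-O8 drops to a single bond, C4-O7 turns into a double bond and C9-C2 becomes a double bond.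

The forecaster reasoned that C9, a tertiary centre, would stabilise positive charge well. The forecaster also reasoned that the departing carbamate could hold negative charge across O7, C4 and O8. Heterolysis of O7-C9 should then outrun the proton transfer, with an ion-pair-like transition state of tert-butyl cation character. The forecaster concluded that O7-C9 would be stretched far beyond its normal length. The proton should be in flight but still somewhat closer to C2, since a carbocation-like methyl group would be acidic and the carbonyl oxygen a fairly basic acceptor.

For the barrier, the forecaster argued that donation from the nitrogen into the carbonyl group would make O8 more basic and the leaving unit better stabilised. That should put the barrier somewhat under that of a tert-butyl ester. The large groups on nitrogen might twist the carbamate and reduce that donation. The forecaster expected the polarizable aryl groups to stabilise the charge-separated transition state, and these effects should lower the barrier modestly. The forecaster reasoned that charge separation would get no help in the gas phase.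

The origin of the coordinates and energies is OrbMol v2, a neural network potential. The potential approximates ωB97M-V in def2-TZVPD. A small network taught on like steps at the potential's target DFT level adjusted the electronic energies and left the geometries unchanged. Gas-phase electronic energy is meant, measured from the starting minimum.

The step costs a 40.8 kcal/mol barrier. The blind guess of 37.0 kcal/mol for the barrier lay 3.8 kcal/mol too low. The energy balance of the step is a 9.7 kcal/mol reaction energy between the two end minima, with the products together as one complex. The barrier comes from one initial conformer.

Now the bonds. The bond orders are Wiberg's, taken from GFN2-xTB. Around C4 the saddle point shows a bond order of 1.35 for C4-O8 at the transition state and a bond order of 1.39 for C4-O7. On the isobutene side the computation finds a bond order of 1.35 for C9-C2.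

The bond that forms to the moving hydrogen comes with a bond order of 0.28 for O8-H2 and O8-H2 measuring 1.39 Å at the saddle point. The product has O8-H2 measuring 0.98 Å at the end of the path.

Next, the carbon-oxygen bond that breaks. The transition state carries a bond order of 0.24 for O7-C9. The reactant has O7-C9 at 1.46 Å at the path's reactant end, and the optimised saddle point has an O7-C9 distance of 2.13 Å at the saddle point. The guess of 2.35 Å for O7-C9 turned out 0.22 Å too long.

Then the carbon-hydrogen bond that gives up H2. Here the transition state carries a bond order of 0.55 for C2-H2. The computed reactant has C2-H2 measuring 1.09 Å at the reactant end of the path, and the saddle point has C2-H2 measuring 1.25 Å in the transition structure. The forecast of 1.28 Å for C2-H2 proved 0.03 Å too long. Zero-point energy is left out of the electronic energies, while a hydrogen moves in this step.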